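Start with what is drawn. One partner is the secondary amine `C[NH:8][CH3:7]`: N8 carries a hydrogen and two methyl groups, and one of these methyl carbons is C7. The other partner is the imine `C/[N:5]=[CH:4]/C`: C4 bears a hydrogen and a methyl group and is doubly bonded to N5, which carries a methyl group of its own. The product is `C[N:5]([C@H:4](C)[NH:8]C)[CH3:7]`. In it N8 is attached to C4 and still has its hydrogen and one methyl group, while N5 now holds two methyl groups. So this is an addition across the imine in which a methyl group travels, and the hydrogen on N8 stays where it is. Reading the bonds off the drawing: C4-N8 forms, N5-C7 forms, C7-N8 breaks, and C4-N5 drops to a single bond. The reacting atoms N8, C4, N5 and C7 form a ring of four atoms at the transition state.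

What would one expect from these structures alone? The forecaster reasoned that a methyl group handed from one nitrogen to the other inside so small a ring could not take the linear backside arrangement it would want. The forecaster judged C4 a weak electrophile and N8 a neutral amine, so that the addition part should help little. It reasoned that the cost of the methyl transfer would set the height of the barrier. On the sequence, the forecaster argued that N8 should bind to C4 ahead of everything else, since this would push electron density onto N5 and make it able to accept the methyl group. Only then would C7 leave N8 and bind to N5. The forecaster pictured a single transition state but a path in two stages, an addition and then a methyl shift. Because the cost should lie in the methyl transfer, the forecaster expected a central transition state.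

Now to the calculation. For the conventions, what follows is electronic energy at B3LYP-D3(BJ)/def2-SVP in the gas phase wherever nothing else is named, with each barrier counted from the complex of the two partners. Also, the bond orders are of Wiberg's kind, in the IAO basis and the charges are IAO charges.

The place to look in the middle of the stretch is the new link from the amine nitrogen to the imine carbon, set beside the two bonds of the travelling methyl carbon: at 50% of the stretch of the path in which the bonds change the electronic energy at B3LYP-D3(BJ)/def2-SVP in the gas phase is 54.9 kcal/mol above the complex of the two partners, with C4-N8 at 1.57 Å (bond order 0.78), N5-C7 at 2.42 Å (0.06), C7-N8 at 1.62 Å (0.90).

How high is the top? For this methyl transfer the calculation finds a 73.5 kcal/mol barrier in electronic energy above the complex of the two partners at B3LYP-D3(BJ)/def2-SVP in the gas phase. The second level, on the same geometries, returns a 77.2 kcal/mol barrier in electronic energy above the complex of the two partners at ωB97M-V/def2-TZVP//B3LYP-D3(BJ)/def2-SVP in the gas phase. Concerning the height, the blind forecast of 50.0 kcal/mol for the barrier in electronic energy above the complex of the two partners at B3LYP-D3(BJ)/def2-SVP in the gas phase was 23.5 kcal/mol too low.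

Where on the path does that top stand? The transition state lies at 70% of the stretch of the path in which the bonds change. On this question of position, the blind forecast that the transition state would be central does not hold: judged by how far the bond changes have come, the transition state is late.

Next, watch the methyl carbon C7 at the product end of the stretch: at 99% of the stretch of the path in which the bonds change the electronic energy at B3LYP-D3(BJ)/def2-SVP in the gas phase is 39.6 kcal/mol above the complex of the two partners, with C4-N8 at 1.43 Å (bond order 1.00), N5-C7 at 1.86 Å (0.89), C7-N8 at 2.36 Å (0.05).

Do the bonds change one by one? C4-N8 reaches half of its change at 29% of the stretch of the path in which the bonds change, and C7-N8 reaches half of its change at 68% of that stretch. As to the sequence, the blind forecast that C4-N8 would change before C7-N8 along the path holds: along the path C4-N8 changes before C7-N8. The forecast that the path would run in two stages does not hold: the path has a single stage.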